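`c1ccc([N+:2](=[CH2:1])[O-:5])cc1.C[Se][CH:4]=[CH2:6]`

Notes to self on what "the barrier" means for this step. Start with the groups on the reacting atoms. In the nitrone, C1 is a bare methylene end, N2 in the middle carries the phenyl group and the formal positive charge, and O5 is the oxygen end with the formal negative charge. On the alkene, C4 carries the methylseleno group and C6 is a methylene end.

The reaction as drawn: `c1ccc([N+:2](=[CH2:1])[O-:5])cc1.C[Se][CH:4]=[CH2:6]>>C[Se][C@@H:4]1[CH2:1][N:2](c2ccccc2)[O:5][CH2:6]1`

As drawn, from left to right, this step is a 1,3-dipolar cycloaddition of a nitrone to an alkene.

Two bonds form, C1-C4 and O5-C6. C1-N2 and C4-C6 each drop to a single bond. The product has a five-membered ring, and the selenium stays on C4.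

From these structures the forecaster reasoned that the methylseleno group would narrow the frontier gap. It expected the phenyl group on N2 to stabilise the nitrone and raise the barrier slightly. For the energy of the whole step, the forecaster reasoned that two sigma bonds would replace two pi bonds. It expected the weak nitrogen-oxygen single bond of the product to limit the driving force.

From here on, the setting, unless another is named: electronic energy, ωB97M-V/def2-TZVP//B3LYP-D3(BJ)/def2-SVP, the gas phase, with a barrier measured from the separated molecules. The calculation gives a barrier of 11.5 kcal/mol in electronic energy above the separated molecules at ωB97M-V/def2-TZVP//B3LYP-D3(BJ)/def2-SVP in the gas phase. The blind forecast of 15.0 kcal/mol for the barrier in electronic energy above the separated molecules at ωB97M-V/def2-TZVP//B3LYP-D3(BJ)/def2-SVP in the gas phase lies 3.5 kcal/mol over the calculated value.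

Now walk through the kinds of energy. With zero-point energy, the saddle point sits at a barrier of 13.0 kcal/mol in electronic energy with zero-point energy above the separated molecules at ωB97M-V/def2-TZVP//B3LYP-D3(BJ)/def2-SVP in the gas phase. Enthalpy comes next, with a barrier of 12.5 kcal/mol in enthalpy above the separated molecules at ωB97M-V/def2-TZVP//B3LYP-D3(BJ)/def2-SVP in the gas phase. Free energy in the harmonic treatment brings a barrier of 25.7 kcal/mol in free energy (harmonic, 1 atm) above the separated molecules at ωB97M-V/def2-TZVP//B3LYP-D3(BJ)/def2-SVP in the gas phase. Treating the low modes after Grimme brings a barrier of 26.8 kcal/mol in free energy (low modes after Grimme, 1 atm) above the separated molecules at ωB97M-V/def2-TZVP//B3LYP-D3(BJ)/def2-SVP in the gas phase.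

For dissolved molecules, the standard state of a free energy is the reference concentration every species is taken to have, the molar scale here, where a gas is referred to its pressure. On the molar scale, the harmonic count stands at a barrier of 23.8 kcal/mol in free energy (harmonic, 1 M) above the separated molecules at ωB97M-V/def2-TZVP//B3LYP-D3(BJ)/def2-SVP in the gas phase. The Grimme count there is a barrier of 24.9 kcal/mol in free energy (low modes after Grimme, 1 M) above the separated molecules at ωB97M-V/def2-TZVP//B3LYP-D3(BJ)/def2-SVP in the gas phase.

So far every count began at the separated molecules. The other zero is the complex that the two partners form at the reactant end of the path. From that zero, the calculation has a barrier of 17.9 kcal/mol in electronic energy above the complex of the two partners at ωB97M-V/def2-TZVP//B3LYP-D3(BJ)/def2-SVP in the gas phase. The matching free-energy count is a barrier of 19.9 kcal/mol in free energy (low modes after Grimme, 1 M) above the complex of the two partners at ωB97M-V/def2-TZVP//B3LYP-D3(BJ)/def2-SVP in the gas phase.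

The two zeros can also be compared directly. Counted from the complex of the two partners the barrier in electronic energy at B3LYP-D3(BJ)/def2-SVP in the gas phase is 9.4 kcal/mol higher than counted from the separated molecules. The depth of the complex is no sharp number here: in a double-zeta basis close partners borrow each other's basis functions, and that lowers both the complex and the transition state by a few kcal/mol against the separated molecules.

Now where the step leads. The path has a reaction energy of -25.7 kcal/mol in electronic energy between the minima at the two ends of the path at B3LYP-D3(BJ)/def2-SVP in the gas phase. Its ends also carry a reaction energy of -30.5 kcal/mol in electronic energy between the minima at the two ends of the path at ωB97M-V/def2-TZVP//B3LYP-D3(BJ)/def2-SVP in the gas phase. The two sides have a reaction energy of -36.9 kcal/mol in electronic energy between the separate, relaxed molecules of the two sides at ωB97M-V/def2-TZVP//B3LYP-D3(BJ)/def2-SVP in the gas phase. The blind forecast of -25.0 kcal/mol for the reaction energy in electronic energy between the separate, relaxed molecules of the two sides at ωB97M-V/def2-TZVP//B3LYP-D3(BJ)/def2-SVP in the gas phase lies 11.9 kcal/mol over the calculated value.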